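`C[C:2]1(C)[C:1](=O)[CH2:8][C@@H:4]1N`

We begin at the board with the bond changes of the opening step: in step 1 C2-C1 and C4-C8 break. The molecule they belong to is `CC1(C)C(=O)C[C@@H]1N`, and with labels we write it `C[C:2]1(C)[C:1](=[O:6])[CH2:8][C@@H:4]1N`. It is a ring of four carbons. Reading round the ring we meet the carbonyl carbon C1, then C2 with its two methyl groups, then C4 with the amino group, then the methylene carbon C8. The two bonds named sit opposite each other in that ring, and the two ring bonds between them stay. With both gone the ring is cut in two, and each of the ring bonds that stay becomes the backbone of a molecule of its own.

What is left behind is `C[C:2](C)=[CH:4]N` and `[CH2:8]=[C:1]=[O:6]`. In the former, C2-C4 rises to a double bond, with the methyl groups on C2 and the amino group on C4. In the latter, C8-C1 rises to a double bond, and C1 holds two double bonds, one to C8 and one to its oxygen. C4 is drawn as a stereocentre in the reactant; in the product it is an alkene carbon and carries no such mark.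

What does the saddle point between these two pictures look like? The reacting atoms form a ring of four there. A word on terms: bond orders are Wiberg bond orders in the IAO basis and charges are IAO charges, at B3LYP-D3(BJ)/def2-SVP on the data set's geometries. The optimised saddle point has lengths of 1.67 Å for C2-C1 and 2.65 Å for C4-C8 at the saddle point of step 1. For the two breaking bonds we find C2-C1 with a bond order of 0.73 and C4-C8 with a bond order of 0.21. The two ring bonds that stay appear as C2-C4 with a bond order of 1.12 and C8-C1 with a bond order of 1.45.

Now we want to know how high this saddle point stands.

A barrier counts from the side before its step, each molecule optimised on its own; all energies are electronic energies, without zero-point or thermal corrections, at B3LYP-D3/TZVP in the gas phase. The RGD1 data set reports no path followed from any of these saddle points at a DFT level: it tied each to its reaction by a trained classifier; the energies, at B3LYP-D3/TZVP, are the set's; the bond orders and charges, at B3LYP-D3(BJ)/def2-SVP on its geometries, are ours.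

The calculation gives a barrier of 30.4 kcal/mol for step 1. The pair of molecules comes with a reaction energy of 16.1 kcal/mol for step 1. We have arrived at the pair, and this side has a saddle point on either hand. From the products of step 1 the way back is lower than the way on: 14.3 kcal/mol back over step 1's saddle point, 21.5 kcal/mol on over step 2's.

Let us say what our labels are worth, and then bring the pair together on the board.

Labels run through the whole chain; which of several like atoms carries a label into the next step is our convention and no finding.

The second step takes `C[C:2](C)=[CH:4]N` and `[CH2:8]=[C:1]=[O:6]` as its reactants: in step 2 C2-C1 and C4-O6 form. From the ketene the atoms that bond are C1 and O6. C8 remains a methylene group doubly bonded to C1, outside the new ring. From the other reactant both alkene carbons bond, C2 to the central carbon of the ketene and C4 to its oxygen.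

That gives `C=C1OC(N)C1(C)C`, with labels `C[C:2]1(C)[C:1](=[CH2:8])[O:6][CH:4]1N`. The ring has four members, three carbons and one oxygen. Round it stand C1, O6, C4 and C2. C2-C4 drops to a single bond, and C1-O6 drops to a single bond as well. C4 now carries the amino group, O6, C2 and a hydrogen, and the drawing gives it no stereo mark. C2 holds its two methyl groups and two ring carbons.

At this saddle point too the reacting atoms form a ring of four. How far apart are the two pairs of atoms that bond? The distances come out as lengths of 1.63 Å for C2-C1 and 2.40 Å for C4-O6 at the saddle point of step 2. For the two forming bonds we have C2-C1 with a bond order of 0.77 and C4-O6 with a bond order of 0.11. The other two bonds of that ring show up as C2-C4 with a bond order of 1.07 and C1-O6 with a bond order of 1.38.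

The climb comes out as a barrier of 21.5 kcal/mol for step 2. The other direction has a reverse barrier of 25.5 kcal/mol for step 2. The step comes with a reaction energy of -4.0 kcal/mol for step 2.

The last structure is on the board, and we can take stock by the labels.

From the first structure to the last, by the labels: C4-O6 is there at the end and was not at the start; C4-C8 was there at the start and is not at the end; C2-C1 breaks and forms again on the way.

Is there some other saddle point between these sides that the data set does not hold? Which of the two directions open to the pair of molecules matters for a real sample? We leave both questions standing and turn to the energies of this road as a whole.

We have joined these steps, which the data set holds as separate entries: one entry's product side is the next entry's reactant side, and its energies in the two entries agree within 0.05 kcal/mol. The numbers do not say that a molecule would take this road.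

How is the height of the second saddle point made up? The products of step 1 lie 16.1 kcal/mol above the starting molecule; step 2's barrier is 21.5 kcal/mol; so its saddle point lies 37.6 kcal/mol above the starting molecule. Looking over all the points we have drawn, the highest point of this chain is the saddle point of step 2, 37.6 kcal/mol above the starting molecule. As for the closing structure, this chain ends 12.1 kcal/mol above the starting molecule. And on the question of which step to single out: the largest barrier is step 1's, 30.4 kcal/mol; the largest rise, 37.6 kcal/mol, runs from the starting molecule to step 2's saddle point: judged by electronic energy, no step of this chain is called the slowest.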